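What happens to the atoms in this step, and what margin do I keep on a further step of its kind?

Start with the groups at the reacting atoms in the step as drawn, `CC[C:4](=[O:6])[C:9](C)(C)[B:1](OC)OC>>CC[C:4]([O:6][B:1](OC)OC)=[C:9](C)C`. As drawn, from left to right, this step is a 1,3-shift of boron from carbon to oxygen in an alpha-boryl ketone.

On the left stands the ketone. Its carbonyl carbon C4 carries an ethyl group and is double-bonded to O6. Beside it, C9 carries two methyl groups and is joined to both C4 and B1. B1 carries two methoxy groups, and on this side it has three bonds: two to oxygen and one to C9.

On the right stands an alkene, an isomer of the ketone, and neither side carries a formal charge. C4 and C9 are its two alkene carbons: C4 holds the ethyl group and O6, and C9 holds the two methyl groups. O6 bridges C4 and B1, and the boron here has three bonds to oxygen and none to carbon.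

Between the two sides, B1-O6 forms and B1-C9 breaks. C9-C4 rises to a double bond, and C4-O6 drops to a single bond.

Both levels are run on one set of geometries, from B3LYP-D3(BJ)/def2-SVP; electronic energies in the gas phase are used throughout; each reaction energy is taken between the reactant and the product, each at its lowest located minimum. At M06-2X/def2-TZVP this step's reaction energy is -19.6 kcal/mol; at ωB97M-V/def2-TZVP it is -16.3 kcal/mol, a shift of +3.3 kcal/mol. For this class (68 counted steps), the same change of level shifts the reaction energy by +2.8 kcal/mol in the median, by +2.5 kcal/mol to +3.6 kcal/mol in eight of ten; among those counted, this step lies inside that span. For a further step in this class, the reaction energy at ωB97M-V/def2-TZVP is estimated as the one at M06-2X/def2-TZVP plus 2.8 kcal/mol, allowing 0.8 kcal/mol, as far as that span reaches from the median; such a margin covers the move from one level to the other and says nothing of the error left at the second. Worked on this step, -19.6 kcal/mol plus 2.8 kcal/mol makes -16.8 kcal/mol, where ωB97M-V/def2-TZVP gives -16.3 kcal/mol, a gap of 0.5 kcal/mol, inside the margin.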